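Which groups sit on the reacting atoms, and what is certain before any energy is known? In `CC(=O)/[CH:6]=[N+:9](/C)[O-:5].C1CC1[CH:7]=[CH2:2]>>CC(=O)[C@H:6]1[N:9](C)[O:5][CH2:2][C@H:7]1C1CC1`, C6 carries an acetyl group, N9 carries a methyl group and the formal positive charge, O5 carries the formal negative charge, C7 carries a cyclopropyl group, and C2 is a methylene end.

As drawn, from left to right, this step is a 1,3-dipolar cycloaddition of a nitrone to an alkene.

Two bonds form, C6-C7 and O5-C2. C6-N9 drops to a single bond, and so does C7-C2. The product carries a five-membered ring made of C6, N9, O5, C2 and C7.

What could the structures alone say about the energies? The forecaster reasoned that the acetyl group would make this nitrone electron-poor and that the cyclopropyl-substituted alkene would act as the electron-rich partner. It expected this polarity match to lower the barrier relative to an unsubstituted nitrone with a plain alkene. The forecaster reasoned that two new sigma bonds would replace two pi bonds. The forecaster judged that losing the dipolar stabilization and the acetyl conjugation would cost something, but it expected the net gain to outweigh that cost.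

Before any number can be trusted, what exactly is being counted, and from where? Unless something else is named, barriers are counted from the separated molecules and given in electronic energy, in the gas phase, at ωB97M-V/def2-TZVP//B3LYP-D3(BJ)/def2-SVP. This step's numbers are for its exo transition state, which lies above the endo one.

How high is the saddle point, then? The calculation gives a 15.5 kcal/mol barrier at ωB97M-V/def2-TZVP//B3LYP-D3(BJ)/def2-SVP in the gas phase, in electronic energy, above the separated molecules. The blind forecast of 15.0 kcal/mol for the barrier in electronic energy above the separated molecules at ωB97M-V/def2-TZVP//B3LYP-D3(BJ)/def2-SVP in the gas phase turned out 0.5 kcal/mol too low, which counts as a hit.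

Is a bare electronic energy the whole answer? Zero-point energy is the vibrational energy that a molecule keeps even in its lowest vibrational state. Adding that term leaves a 16.8 kcal/mol barrier at ωB97M-V/def2-TZVP//B3LYP-D3(BJ)/def2-SVP in the gas phase, in electronic energy with zero-point energy, above the separated molecules. The next kind of energy brings a 16.1 kcal/mol barrier at ωB97M-V/def2-TZVP//B3LYP-D3(BJ)/def2-SVP in the gas phase, in enthalpy, above the separated molecules. The picture changes with a 30.3 kcal/mol barrier at ωB97M-V/def2-TZVP//B3LYP-D3(BJ)/def2-SVP in the gas phase, in free energy (harmonic, 1 atm), above the separated molecules. How much hangs on the low modes? The answer is a 30.6 kcal/mol barrier at ωB97M-V/def2-TZVP//B3LYP-D3(BJ)/def2-SVP in the gas phase, in free energy (low modes after Grimme, 1 atm), above the separated molecules. And the standard state? The harmonic route arrives at a 28.4 kcal/mol barrier at ωB97M-V/def2-TZVP//B3LYP-D3(BJ)/def2-SVP in the gas phase, in free energy (harmonic, 1 M), above the separated molecules. The route after Grimme arrives at a 28.7 kcal/mol barrier at ωB97M-V/def2-TZVP//B3LYP-D3(BJ)/def2-SVP in the gas phase, in free energy (low modes after Grimme, 1 M), above the separated molecules.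

What happens if the geometries stay and the method changes? Level after level on the same structures (the saddle point and the minima on both sides, from B3LYP-D3(BJ)/def2-SVP), the barrier in electronic energy above the separated molecules in the gas phase reads 10.9 kcal/mol at B3LYP-D3(BJ)/def2-SVP, 13.9 kcal/mol at M06-2X/6-311+G(d,p), 11.5 kcal/mol at M06-2X/6-31G(d), 14.4 kcal/mol at PBE0-D3(BJ)/def2-TZVP and 15.5 kcal/mol at ωB97M-V/def2-TZVP. Taking the geometry's own level as the reference, from B3LYP-D3(BJ)/def2-SVP to M06-2X/6-311+G(d,p)//B3LYP-D3(BJ)/def2-SVP the barrier, counted from the separated molecules, rises by 3.0 kcal/mol; both barriers are in electronic energy in the gas phase. Likewise, from B3LYP-D3(BJ)/def2-SVP to M06-2X/6-31G(d)//B3LYP-D3(BJ)/def2-SVP the barrier, counted from the separated molecules, moves by 0.6 kcal/mol: the two values count as about the same; both barriers are in electronic energy in the gas phase. Then, from B3LYP-D3(BJ)/def2-SVP to PBE0-D3(BJ)/def2-TZVP//B3LYP-D3(BJ)/def2-SVP the barrier, counted from the separated molecules, rises by 3.5 kcal/mol; both barriers are in electronic energy in the gas phase.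

What does a surrounding continuum do to the barrier? Going from the gas phase to a conductor-like polarizable continuum model of toluene at B3LYP-D3(BJ)/def2-SVP, in electronic energy, raises the barrier, counted from the separated molecules, by 1.4 kcal/mol. Going from the gas phase to the SMD (solvation model based on density) continuum model of toluene at B3LYP-D3(BJ)/def2-SVP, in electronic energy, raises the barrier, counted from the separated molecules, by 2.5 kcal/mol. A second solvent is the next check: going from the gas phase to a conductor-like polarizable continuum model of acetonitrile at B3LYP-D3(BJ)/def2-SVP, in electronic energy, raises the barrier, counted from the separated molecules, by 2.6 kcal/mol. Going from the gas phase to the SMD (solvation model based on density) continuum model of acetonitrile at B3LYP-D3(BJ)/def2-SVP, in electronic energy, raises the barrier, counted from the separated molecules, by 3.0 kcal/mol.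

Where does the step lead? The step has a reaction energy of -30.8 kcal/mol at ωB97M-V/def2-TZVP//B3LYP-D3(BJ)/def2-SVP in the gas phase, in electronic energy, between the separate, relaxed molecules of the two sides. The blind forecast of -31.0 kcal/mol for the reaction energy in electronic energy between the separate, relaxed molecules of the two sides at ωB97M-V/def2-TZVP//B3LYP-D3(BJ)/def2-SVP in the gas phase turned out 0.2 kcal/mol too low, which counts as a hit. The path shows a reaction energy of -24.1 kcal/mol at ωB97M-V/def2-TZVP//B3LYP-D3(BJ)/def2-SVP in the gas phase, in electronic energy, between the minima at the two ends of the path. The calculation also has a reaction energy of -16.0 kcal/mol at B3LYP-D3(BJ)/def2-SVP in the gas phase, in electronic energy, between the minima at the two ends of the path.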